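`Br[C:1]([CH:2]=[CH2:8])=[CH2:7].O=C1CC[CH:9]=[C:5]1Br`

Six atoms close into a ring in this reaction, and every bond that changes lies inside it: C7, C1, C2 and C8 of a diene, C9 and C5 of a dienophile. For the bromo member the whole step is `Br[C:1]([CH:2]=[CH2:8])=[CH2:7].O=C1CC[CH:9]=[C:5]1Br>>O=C1CC[C@@H:9]2[CH2:8][CH:2]=[C:1](Br)[CH2:7][C@:5]12Br`. What has to be known at the outset is which bonds are at stake, and the drawn structures settle that. C8-C9 forms and C7-C5 forms. C2-C1 rises to a double bond, while C8-C2, C1-C7 and C9-C5 each drop to a single bond. The product therefore holds a new six-membered ring, and this ring shares the C9-C5 edge with the five-membered ring of the dienophile.

Is the dienophile the same in every case? It is: `O=C1CC[CH:9]=[C:5]1Br` takes part in all four reactions. Its C5 bears a bromine atom and is bonded to the carbonyl carbon of the five-membered ring, and its C9 bears a hydrogen atom. The two ends of this double bond differ as drawn, and so do the two ends of the diene. The pairing of the ends therefore has to be read off the structures: in all four reactions C7 joins C5 and C8 joins C9.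

What varies, then? Only the group on C1 of the diene: `[CH2:8]=[CH:2][C:1](=[CH2:7])Br` carries bromine there, `[CH2:8]=[CH:2][C:1](=[CH2:7])C` a methyl group, `[CH2:8]=[CH:2][C:1](=[CH2:7])F` fluorine and `[CH2:8]=[CH:2][C:1](=[CH2:7])Cl` chlorine. Where does that group sit relative to the reacting atoms? C1 is an inner carbon of the diene, bonded directly to C7 and two bonds away from C8. In the product the group stays on C1, at the double bond to C2. As drawn, the members fall into two groups: the bromo, fluoro and chloro members hold a halogen atom on C1, and the methyl member holds a carbon atom there.

That leaves several open questions. How high is the climb for each member? Does the methyl member stand apart from the three halogen members? Does anything at the two ends of the step, or at the saddle point, change from member to member along with the climb? Does a group one bond from C7 touch the new bond at C7 alone, or the new bond at C8 as well?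

An energy means nothing until its terms are fixed: unless something else is named, an energy here is an electronic energy at ωB97M-V/def2-TZVP on geometries from B3LYP-D3(BJ)/def2-SVP in the gas phase, and a barrier is counted from the separated molecules. Take a halogen and the carbon group side by side: the barrier in electronic energy above the separated molecules at ωB97M-V/def2-TZVP//B3LYP-D3(BJ)/def2-SVP in the gas phase for the bromo member, 19.5 kcal/mol, and that for the methyl member, 19.9 kcal/mol, are about the same. Does chlorine stand apart from that pair? The calculation brings a barrier of 19.8 kcal/mol in electronic energy above the separated molecules at ωB97M-V/def2-TZVP//B3LYP-D3(BJ)/def2-SVP in the gas phase for the chloro member. And fluorine? Here stands a barrier of 20.8 kcal/mol in electronic energy above the separated molecules at ωB97M-V/def2-TZVP//B3LYP-D3(BJ)/def2-SVP in the gas phase for the fluoro member. Across the four members there is a range of 1.3 kcal/mol between the lowest and the highest value of the barrier in electronic energy above the separated molecules at ωB97M-V/def2-TZVP//B3LYP-D3(BJ)/def2-SVP in the gas phase in the series.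

A barrier alone says nothing about what else moves with it, and each other quantity has to be examined on its own. What separates the two sides of each reaction? The reaction of `C=CC(=C)Br` comes out with a reaction energy of -45.2 kcal/mol in electronic energy between the separate, relaxed molecules of the two sides at ωB97M-V/def2-TZVP//B3LYP-D3(BJ)/def2-SVP in the gas phase for the bromo member. That of `C=CC(=C)C` carries a reaction energy of -45.2 kcal/mol in electronic energy between the separate, relaxed molecules of the two sides at ωB97M-V/def2-TZVP//B3LYP-D3(BJ)/def2-SVP in the gas phase for the methyl member. The diene `C=CC(=C)F` gives a reaction energy of -44.0 kcal/mol in electronic energy between the separate, relaxed molecules of the two sides at ωB97M-V/def2-TZVP//B3LYP-D3(BJ)/def2-SVP in the gas phase for the fluoro member. Next stands `C=CC(=C)Cl`, with a reaction energy of -45.0 kcal/mol in electronic energy between the separate, relaxed molecules of the two sides at ωB97M-V/def2-TZVP//B3LYP-D3(BJ)/def2-SVP in the gas phase for the chloro member.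

Those numbers belong to the two ends of the step. What of the saddle point itself? Two distances have to be known there, those of the new bonds. The optimised structures have 2.06 Å for C8-C9 and 2.47 Å for C7-C5 at the transition state of the bromo member, and 2.06 Å for C8-C9 and 2.48 Å for C7-C5 at the transition state of the methyl member. Among the remaining halogens there are 2.02 Å for C8-C9 and 2.51 Å for C7-C5 at the transition state of the fluoro member, and 2.05 Å for C8-C9 and 2.46 Å for C7-C5 at the transition state of the chloro member.

A distance is one measure of a bond, and the next measure needs a definition: by bond order is meant the Wiberg bond order in the IAO basis, at B3LYP-D3(BJ)/def2-SVP. How far have the new bonds come, taken as a pair? The two forming bonds have made 36% of their change in bond order on average at the transition state of the bromo member, and the two forming bonds have made 35% of their change in bond order on average at the transition state of the methyl member. The two forming bonds have made 37% of their change in bond order on average at the transition state of the fluoro member, and the two forming bonds have made 36% of their change in bond order on average at the transition state of the chloro member. Where on the path does that put the saddle point? The transition state is early in all four members.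

A mean can hide a difference between the two bonds. Which of them has come further, and is it the same one each time? At the transition state of the bromo member, C8-C9 is further along than C7-C5, and at the transition state of the methyl member, C7-C5 is less advanced than C8-C9. At the transition state of the fluoro member, C8-C9 is further along than C7-C5, and at the transition state of the chloro member, C7-C5 is less advanced than C8-C9.

How evenly do the bonds change, then, member by member? The computed saddle points carry a synchronicity of 0.69 at the transition state of the bromo member and a synchronicity of 0.67 at the transition state of the methyl member. The remaining pair carry a synchronicity of 0.65 at the transition state of the fluoro member and a synchronicity of 0.69 at the transition state of the chloro member.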